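Look first at what the forecaster had in front of it: the structures, the bonds that change and the question asked, with no number of the calculation in view. The reaction as drawn is `c1c(CC)ccc(CNC(c2n(C)nc([c:6]2[Cl:8])CC)=O)c1.[n-:3]1nccc1>>[n:3]1(cccn1)-[c:6]1c(C(=O)NCc2ccc(cc2)CC)n(C)nc1CC.[Cl-:8]`. The drawing shows an attack by an anion at an aromatic carbon that bears a halogen. In the labels, C6 is the ring carbon that bears Cl8, and N3 is the anionic nitrogen of the pyrazolide. C6-N3 forms and C6-Cl8 breaks.

What would you reason from that alone? The forecaster judged C6 a poor site for this attack. It thought the ring had no nitro-type group to hold the incoming charge. It reasoned that only the carboxamide carbonyl could accept some of that charge. The forecaster reasoned that the pyrazolide should be a weak nucleophile because its charge was spread over two nitrogens and the ring. The forecaster assumed the anion would sit firmly on the hydrogen of the amide nitrogen, and it assumed that reaching C6 would cost much of that contact. The forecaster concluded that these points should weigh on the barrier, and it fixed on one figure.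

And the geometry? The forecaster pictured one saddle point with N3 arriving as chlorine departs. It thought chloride a good leaving group in the gas phase. The forecaster reasoned that the unactivated ring should make that saddle point late and tight. It expected N3 to be well bonded to C6. It expected the carbon-chlorine bond to be stretched, since charge should be relieved largely by the beginning loss of chloride.

Now turn to the calculation. Behind both geometries and energies stands OrbMol v2, which is a neural network potential. The scale is gas-phase electronic energy, from the complex of both partners.

How high is the climb? You get a barrier that comes to 35.9 kcal/mol. The blind forecast of 32.0 kcal/mol for the barrier came out 3.9 kcal/mol too low. Across the whole step, the calculation finds a -30.3 kcal/mol reaction energy from one end of the path to the other, with the products together as one complex. The start is one located arrangement of the partners, in one conformer, which need not be the lowest.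

Now for the bonds and the two partners. Bond orders (Wiberg) and charges were taken from GFN2-xTB. What happens to the charge? The pyrazolide has given up electron density at the saddle point, and the substrate has taken up electron density at the saddle point.

Take the new bond. Its reference is C6-N3 measuring 1.41 Å at the path's product end. Then come C6-N3 with a bond order of 0.45 at the saddle and C6-N3 measuring 1.86 Å in the transition structure. The guess of 1.85 Å for C6-N3 ended up 0.01 Å too short.

On the chlorine side, take C6-Cl8 measuring 1.72 Å in the path's first minimum. Beside it stand C6-Cl8 with a bond order of 0.85 at the saddle point and C6-Cl8 measuring 1.83 Å in the transition state. The forecast of 2.15 Å for C6-Cl8 came out 0.32 Å too long. The potential imitates ωB97M-V in def2-TZVPD. To agree with DFT on like steps, the energy of the saddle point was lowered by three tenths of a kcal/mol. A hydrogen bond that is not drawn joins a hydrogen on nitrogen of the substrate to a ring nitrogen of the pyrazolide at the start.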